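Looking at `C=C1C[C:2]1(N)[C:1]#[N:6]>>C=C1C[C:2]1(N)[N+:6]#[C-:1]`, with C2-N6 to form and C2-C1 to break, how high is the barrier of this step, and what margin do I keep on a further step of its kind?

The bonds that change in this step: a carbon-nitrogen bond forms and a carbon-carbon bond breaks; the members of its class, steps that start from one molecule, drawn from two public data sets and recomputed here, share this pattern. For the class it counts which bonds change and which of them share an atom, nothing else in the molecule; no member has more than 10 non-hydrogen atoms.

The reactant is built on a three-membered carbon ring. One ring atom is a methylene unit, another carries an exocyclic double bond to a terminal methylene group, and the third is C2. C2 is a quaternary carbon: its four bonds go to its two ring neighbours, to an amino group and to C1. C1 is the carbon of the cyano group, held to C2 by a single bond and to N6 by a triple bond, and N6 is the terminal atom of that group. In the product, C2 bears N6 in the place of C1, and the new bond C2-N6 makes the molecule an isocyanide. N6 is bonded to both C2 and C1 and carries a formal positive charge. C1 is the terminal atom, bonded to N6 alone, and carries a formal negative charge.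

B3LYP-D3(BJ)/def2-SVP, gas phase, for energies, geometries and harmonic frequencies alike; in this class one molecule passes through the saddle point, and both barriers count from the minimum at the reactant end of the path. The zero-point energy is the vibrational energy left at absolute zero; the saddle point's share less the starting point's is added to the electronic barrier. A correction of -2.1 kcal/mol leads from this step's barrier of 56.5 kcal/mol in electronic energy to 54.4 kcal/mol with zero-point energy. The class is counted over 250 steps: their median correction is -2.1 kcal/mol, and four in five of them fall between -3.1 kcal/mol and -1.7 kcal/mol; the step told here lies inside that range. An estimate for a further step of the class: its electronic barrier with 2.1 kcal/mol taken off, give or take 1.0 kcal/mol; at least four counted steps in five bear that out. On this step the rule predicts 54.4 kcal/mol, the calculation finds 54.4 kcal/mol, 0.0 kcal/mol away, inside the margin.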